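Bonds first, in the transfer from a ruthenium amine hydride to an oxindole aryl ketone: `Cc1ccc(SC[C:5](c2ccc3c(c2)CC(=O)N3)=[O:4])cc1.[RuH:3]<-1<-2<-3<-4<-5<-6([N](CC[NH2:6]6)S(=O)(=O)C)<-[cH]6[cH]5[c]4([cH]1[cH]3[c]26C(C)C)C>>Cc1ccc(SC[C@@H:5](c2ccc3c(c2)CC(=O)N3)[OH:4])cc1.[Ru:3]<-1<-2<-3<-4<-56(<-[c]7([cH]1[cH]5[c]2(C(C)C)[cH]3[cH]47)C)[NH:6]CC[N]6S(C)(=O)=O`

As the drawing has it, C5-H3 and O4-H6 form while Ru3-H3 and N6-H6 break. What happens here is the reduction of a carbonyl group by a ruthenium hydride and the amine bound beside it. At the start Ru3 bears cymene and a mesylated ethylenediamine. Ru3 carries the hydride H3 and the amine nitrogen N6, which holds the proton H6, while the second nitrogen of the chelate bears the mesyl group. The ketone carbon C5 is bonded to O4, to the oxindole ring and to a methylene that leads to a tolyl thioether. Ru3, H3, C5, O4, H6 and N6 make up the six-membered ring of the transfer. At the finish, the former H3 sits on C5, the former H6 sits on O4, and N6 is an amido nitrogen on Ru3. A neural network potential named OrbMol v2 yielded the coordinates and energies. The two molecules form a single complex at the start and at the end.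

The forecaster saw the structures, the type of step, the method and a remark on the start, but no number. The forecaster judged that the cymene ring stayed firmly bound and, mistakenly, that the mesyl group, by pulling density from its nitrogen, left that atom ready to lend its lone pair to the electron-poor metal and so made losing both hydrogens affordable (that pull in fact makes the nitrogen a poorer donor). It expected a concerted but asynchronous transfer through a six-membered ring, with the hydride reaching C5 ahead of the proton's move from N6 to O4. It reasoned that the sulfur-bearing methylene made the carbonyl a fairly good acceptor, while the para nitrogen of the lactam stabilised the carbonyl and raised the cost of hydride attack a little. It judged that, with the ketone already docked at N6-H6, the barrier held only the intrinsic cost of the transfer, kept low by the electrostatic match between hydride and carbonyl carbon. It reasoned that trading a carbonyl and a metal hydride for an alcohol and an amido complex was nearly balanced, with lost aryl conjugation pushing uphill and a new hydrogen bond from the hydroxyl pulling back, and it settled on slightly uphill.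

Now the calculation, following the two moving hydrogens, H3 and H6. At the transition state the hydride lies nearer to carbon than to the metal but still bridges both, and the proton is on the move. C5-H3 is 1.22 Å at the top, and O4-H6 is 1.30 Å at the top. Ru3-H3 measures 1.89 Å at the top, and N6-H6 is 1.20 Å at the top. At the top O4-C5 reads 1.33 Å, and Ru3-N6 is 2.08 Å at the top. The angle Ru3-H3-C5 measures 155° at the top, and the angle N6-H6-O4 measures 168° at the top. No bond lengths are given for the start and the end, as too few were checked.

Energies next. OrbMol v2 imitates ωB97M-V/def2-TZVPD, and a small network taught at that level on like steps corrected the electronic energies. Electronic energies hold no zero-point energy, while a hydrogen moves in this step. Gas-phase electronic energy is meant, counted from the starting minimum. The path passes through a saddle point 19.1 kcal/mol above the start. One arrangement and conformer of the partners was followed, and a lower one is not ruled out. The step ends 4.6 kcal/mol above its start. That leaves 14.5 kcal/mol for the reverse step. A stop on the way, at an ion pair in which only the hydride has moved, is not ruled out by this method, and it would mean a second saddle point.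

Now the verdicts on the forecast, energies first. The guess of 9.0 kcal/mol for the barrier turned out 10.1 kcal/mol too low, and the guess of 2.0 kcal/mol for the end minus the start came out 2.6 kcal/mol too low. Then the two bonds around the hydride. The guess for C5-H3 at the transition state, 1.50 Å, lay 0.28 Å too long, and the guess of 1.73 Å for Ru3-H3 at the saddle proved 0.16 Å too short.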